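The phenyl member: `C1CC12[CH:7]=[CH:1][CH:4]=[CH:3]2.C[C:5](c1ccccc1)=[S:9]>>C[C@@:5]1(c2ccccc2)[C@@H:7]2C3(CC3)[C@@H:3]([CH:4]=[CH:1]2)[S:9]1`. The cyclopropyl member: `C1CC12[CH:7]=[CH:1][CH:4]=[CH:3]2.C[C:5](C1CC1)=[S:9]>>C[C@@:5]1(C2CC2)[C@@H:7]2C3(CC3)[C@@H:3]([CH:4]=[CH:1]2)[S:9]1`. Read from left to right, both reactions drawn here are of one class: each is a hetero-Diels-Alder reaction of a diene with a thiocarbonyl compound.

The single change between the two structures is the group on C5: a phenyl group in the phenyl member, a cyclopropyl group in the cyclopropyl member. This group is bonded directly to C5, one of the reacting atoms, which acquires a new bond to C7. The diene is the same molecule in both reactions: a five-membered carbon ring with its double bonds at C7-C1 and C4-C3, linked by the single bond C1-C4. The fifth ring atom, bonded to C7 and to C3, is a spiro carbon shared with a three-membered ring. The thiocarbonyl compound has a double bond C5-S9, and C5 also carries a methyl group and the group that varies.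

In both reactions two bonds form. C7-C5 forms between one diene end and the thiocarbonyl carbon, and C3-S9 forms between the other diene end and sulfur. C5-S9 drops to a single bond. C7-C1 drops to a single bond. C4-C3 drops to a single bond. C1-C4 rises to a double bond. Each product is a bridged bicycle: a new six-membered ring of C7, C5, S9, C3, C4 and C1, bridged between C7 and C3 by the spiro carbon, which retains its three-membered ring.

For either member a barrier is the height above the separated molecules; the energies in both media rest on the geometries optimised in the gas phase; electronic energy and the level B3LYP-D3(BJ)/def2-SVP apply to every barrier here; two barriers that lie 1.0 kcal/mol or less apart count as too close to call.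

The barriers in the gas phase are 5.4 kcal/mol for the phenyl member and 7.6 kcal/mol for the cyclopropyl member; the gap is 2.2 kcal/mol, and the lower barrier is the phenyl member's.

In a conductor-like polarizable continuum model of acetonitrile one finds a barrier of 6.8 kcal/mol for the phenyl member and of 9.3 kcal/mol for the cyclopropyl member: the phenyl member has the lower barrier, by 2.5 kcal/mol.

The change from the gas phase to the conductor-like model of acetonitrile moves the phenyl member's barrier by +1.4 kcal/mol and the cyclopropyl member's by +1.7 kcal/mol; the gap between the two, counted as the cyclopropyl member's barrier less the phenyl member's, changes from +2.2 kcal/mol to +2.5 kcal/mol, by 0.3 kcal/mol.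

Across 80 counted pairs of 107 reactions in this class, by size, the median move is 0.8 kcal/mol for a barrier and 0.4 kcal/mol for a gap, and eight gaps of ten move by 0.7 kcal/mol or less; taken over the 57 pairs whose gap is called in the gas phase: the same order in the conductor-like model of acetonitrile in 55, the other order in none, too close to call in 2; this pair is one of those counted.

Should a further pair of this class come up, what the gap is in the gas phase serves as the estimate in the conductor-like model of acetonitrile, and eight of ten stay within 0.7 kcal/mol of that; a barrier by itself moves by 0.8 kcal/mol in the median, at least twice as far as a gap (0.4 kcal/mol); these numbers are on the change of medium alone, not on how true the continuum model is.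

With 0.3 kcal/mol, the move of this pair's gap lies within the allowance of 0.7 kcal/mol; the order of the two holds, with the phenyl member the lower in the gas phase as in the conductor-like model of acetonitrile.

How often such an estimate holds was counted on some computed cases of the class; for further cases it may hold less often.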